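When `[O-][N+]#CBr` meets `C=C(NC(C)=O)C(=O)OC`, which way round do the two molecules join?

Begin with the bonds, and keep the labels at hand. In `Br[C:4]#[N+:3][O-:2]` the chain runs from C4, which carries the bromine, through N3 to O2. In `COC(=O)[C:9](NC(C)=O)=[CH2:7]` the double bond joins C9 and C7: C9 carries the ester group and the acetamide group, and C7 is a methylene end. Two new bonds have to form, one at C4 and one at O2, and each end of the double bond can take either partner. That is the fork.

One way is the substituted carbon at carbon path, `Br[C:4]#[N+:3][O-:2].COC(=O)[C:9](NC(C)=O)=[CH2:7]>>COC(=O)[C@:9]1(NC(C)=O)[C:4](Br)=[N:3][O:2][CH2:7]1`: C4-C9 forms and O2-C7 forms. The other way is the substituted carbon at oxygen path, `Br[C:4]#[N+:3][O-:2].COC(=O)[C:9](NC(C)=O)=[CH2:7]>>COC(=O)[C@@:9]1(NC(C)=O)[O:2][N:3]=[C:4](Br)[CH2:7]1`: C4-C7 forms and O2-C9 forms. On either path C4-N3 drops to a double bond and the bond between C9 and C7 drops to a single bond. Both products hold a ring of five atoms, made of C4, N3, O2, C7 and C9. Read the two rings atom by atom and the difference appears: in one, C9 is bonded to C4 and C7 to O2; in the other, C9 is bonded to O2 and C7 to C4.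

Three questions are open. What do the two transition states look like? How high is each barrier? And what separates the two transition states once the barriers stand side by side?

Take the substituted carbon at carbon path. Its transition state has a ring of five reacting atoms in an s-trans shape, and the optimised structure has lengths of 2.29 Å for C4-C9 and 2.18 Å for O2-C7 at the transition state of the substituted carbon at carbon path. To say how far a bond has changed we need bond orders, and here bond orders are Wiberg bond orders in the IAO basis, at B3LYP-D3(BJ)/def2-SVP. On average the two forming bonds stand at 28% of their change in bond order at the transition state of the substituted carbon at carbon path.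

Turn now to the substituted carbon at oxygen path, with its own ring of five reacting atoms, again s-trans. Its transition state shows lengths of 2.23 Å for C4-C7 and 2.65 Å for O2-C9 at the transition state of the substituted carbon at oxygen path. On average the two forming bonds stand at 18% of their change in bond order.

With both geometries in hand we come to the energies, and one convention covers what comes next: the level is ωB97M-V/def2-TZVP//B3LYP-D3(BJ)/def2-SVP in the gas phase and the energies are given in electronic energy, unless something else is named; a barrier is counted from the separated molecules. How high does each path stand over the same two separated molecules? From the substituted carbon at carbon path to the substituted carbon at oxygen path the barrier in electronic energy above the separated molecules at ωB97M-V/def2-TZVP//B3LYP-D3(BJ)/def2-SVP in the gas phase goes down by 6.6 kcal/mol, from 12.5 kcal/mol to 5.9 kcal/mol. Between these two barriers, the substituted carbon at oxygen path is favoured over the substituted carbon at carbon path, of the paths computed.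

What sets the two transition states apart? Start with where they stand along the path: the transition state is early in both paths. How evenly are the two new bonds formed at each one? The synchronicity at the transition state of the substituted carbon at oxygen path, 0.59, is smaller than that at the transition state of the substituted carbon at carbon path, 0.90.

Do the two products differ as well? Set each ring against the same starting molecules, and the reaction energy in electronic energy between the separate, relaxed molecules of the two sides at ωB97M-V/def2-TZVP//B3LYP-D3(BJ)/def2-SVP in the gas phase on the substituted carbon at oxygen path, -55.5 kcal/mol, is lower than that on the substituted carbon at carbon path, -49.9 kcal/mol.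

Last, you can see how far the gap hangs on the level from one further comparison: the barrier in electronic energy above the separated molecules at B3LYP-D3(BJ)/def2-SVP in the gas phase on the substituted carbon at carbon path, 7.6 kcal/mol, is higher than that on the substituted carbon at oxygen path, 0.3 kcal/mol.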